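On seeing `C=C/C=C\C(=O)c1ccccc1OC` next to `COc1ccccc1C1=CC=CCO1`, the forecaster thought at once of an electrocyclic ring closure of a conjugated dienone. The labelled reaction is `COc1ccccc1[C:1](/[CH:9]=[CH:4]\[CH:5]=[CH2:8])=[O:6]>>COc1ccccc1[C:1]1=[CH:9][CH:4]=[CH:5][CH2:8][O:6]1`. The drawn structures give the bookkeeping. O6 is the carbonyl oxygen, bound to C1, and C1 also carries the aryl ring with its ortho methoxy group. From C1 the chain runs through C9, C4 and C5 to the terminal methylene carbon C8. C8-O6 forms, and it is the only new bond of the step. The product therefore holds a six-membered ring made of one oxygen and five carbons. Around that ring the double bonds move by one position. C1-O6 drops to a single bond and C9-C1 rises to a double bond. C4-C9 drops to a single bond and C5-C4 rises to a double bond. C8-C5 drops to a single bond, which leaves C8 saturated. The double bond between C9 and C4 is drawn cis.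

The forecaster reasoned that this cis geometry puts the diene terminus and the carbonyl group on the same side, so that closure should need no prior isomerisation. It reasoned that the aryl group is conjugated with the carbonyl group in the open form, and that this conjugation would be weaker in the ring. Donation from the methoxy group was therefore expected to raise the barrier slightly. The forecaster assumed that open dienone and closed ring would lie close in energy. From that near balance the forecaster concluded that the saddle point should sit midway between the two ends. For the new bond the forecaster argued that the lone pairs of oxygen are compact, so that the forming contact should be shorter than in an all-carbon closure of the same type.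

The geometry of the saddle point comes next. The optimised structure has a single imaginary frequency of 463i cm-1, and it shows C8-O6 measuring 1.96 Å at the transition state. On this distance, the forecast of 2.05 Å for C8-O6 is 0.09 Å longer than the calculated value and counts as a hit. At the far end of the closure the calculation finds C8-O6 measuring 1.43 Å at the product end of the path.

The height of the climb needs a convention for the energies: barriers are counted from the reactant at its lowest located minimum; unless something else is named they are given in electronic energy, in the gas phase, at ωB97M-V/def2-TZVP//B3LYP-D3(BJ)/def2-SVP. The closure then meets a 22.9 kcal/mol barrier in electronic energy above the reactant at its lowest located minimum at ωB97M-V/def2-TZVP//B3LYP-D3(BJ)/def2-SVP in the gas phase. The blind forecast of 23.0 kcal/mol for the barrier in electronic energy above the reactant at its lowest located minimum at ωB97M-V/def2-TZVP//B3LYP-D3(BJ)/def2-SVP in the gas phase lies 0.1 kcal/mol over the calculated value and counts as a hit. The two sides of the step are linked by a reaction energy in electronic energy between the separate, relaxed molecules of the two sides at ωB97M-V/def2-TZVP//B3LYP-D3(BJ)/def2-SVP in the gas phase that comes to -2.3 kcal/mol.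

What remains is how the six bonds stand at the saddle point. For this question charges are IAO charges and bond orders are Wiberg bond orders in the IAO basis, at B3LYP-D3(BJ)/def2-SVP. The two ends of the new bond carry a charge of -0.43 e on O6 at the reactant end of the path and a charge of -0.39 e on O6 at the transition state. The carbon partner has a charge of -0.25 e on C8 at the reactant end of the path and a charge of -0.10 e on C8 at the transition state. The new contact appears as C8-O6 with a bond order of 0.39, and the carbonyl bond beside it as C1-O6 with a bond order of 1.49. Along the carbon chain the computed structure has C9-C1 with a bond order of 1.26, C4-C9 with a bond order of 1.44 and C5-C4 with a bond order of 1.40. The terminal alkene bond closes the list as C8-C5 with a bond order of 1.43. As for the course of these changes, along the path the bonds change in one stage. In terms of progress, C8-O6 has made 38% of its change in bond order at the transition state. Regarding the place of the saddle point on the path, the blind forecast that the transition state would be central does not hold: the saddle point is early.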